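The drawn reaction `C[C:4]1=[CH:9][C:2](=O)[C@:7]1(C)C1OCCO1>>C/[C:4]([CH:9]=[C:2]=O)=[C:7](\C)C1OCCO1` shows a methyl group on C4, a single hydrogen on C9, an oxygen doubly bonded to C2, and on C7 a methyl group beside an acetal carbon. As drawn, from left to right, this step is an electrocyclic ring opening of a cyclobutenone to a vinylketene.

The reactant is a four-membered carbocycle that holds one ketone and one carbon-carbon double bond. Its quaternary carbon, C7, is a stereocentre and is bonded within the ring to C2 and C4. C2 is the carbonyl carbon and is joined to C9 by a single bond, while C9 is joined to C4 by the double bond of the ring. The acetal is a saturated ring of five members: two oxygen atoms, two methylene groups and one carbon bearing a single hydrogen. That acetal carbon is attached to C7, and the acetal ring passes unchanged into the product.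

The step breaks one bond of the carbocycle: C2-C7 breaks, and the ring opens. C2-C9 rises to a double bond and C4-C7 rises to a double bond, while C9-C4 drops to a single bond. What is new in the product `C/[C:4]([CH:9]=[C:2]=O)=[C:7](\C)C1OCCO1` is a ketene end, in which C2 bears its oxygen and C9 alone, and an alkene between C4 and C7, drawn with the two methyl groups on the same side. C7 is no longer a stereocentre; it now bears its methyl group and the acetal ring on an alkene carbon.

On geometries from B3LYP-D3(BJ)/def2-SVP throughout: electronic energies in the gas phase, with barriers from the reactant at its lowest located minimum. At B3LYP/def2-SVP this step's barrier is 30.9 kcal/mol, at B3LYP-D3(BJ)/def2-SVP 29.5 kcal/mol: a move by -1.4 kcal/mol. Over 578 steps of the class, computed alike, that change has a median of -0.5 kcal/mol; its middle eight tenths run from -1.3 kcal/mol to +0.1 kcal/mol: this step lies under the lower end of that span. A small median move, -0.5 kcal/mol: on a next step of this class computed alike allow for 0.8 kcal/mol around the barrier at B3LYP/def2-SVP with the median added: so near the sum came to the barrier at B3LYP-D3(BJ)/def2-SVP in eight of ten or more of these steps. Tried on this step: 30.4 kcal/mol expected, 29.5 kcal/mol found at B3LYP-D3(BJ)/def2-SVP: off by 0.9 kcal/mol, outside the allowance.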